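A: In `C[C:1]1=[C:4](C)[C@H:8](CC#N)[C:7]1=O` the bond that has to break is C7-C8, and no bond forms between atoms that were apart. The reactant is a four-membered ring that holds a ketone carbon. C1 and C4 each carry a methyl group, and C8 carries a hydrogen and a cyanomethyl group.

B: Breaking one ring bond is only part of the change. What happens to the bonds around it?

A: C1-C4 drops to a single bond. C7-C1 rises to a double bond, and C4-C8 rises to a double bond as well. C1, C7 and the oxygen then form a ketene unit at the end of an open chain. Written out, the step is `C[C:1]1=[C:4](C)[C@H:8](CC#N)[C:7]1=O>>C[C:1](/[C:4](C)=[CH:8]/CC#N)=[C:7]=O`.

B: One reactant, one bond broken. Where is the fork?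

A: In the new double bond C4-C8. It comes out either as the E-alkene `C[C:1](=[C:7]=O)/[C:4](C)=[CH:8]/CC#N` or as the Z-alkene `C[C:1](=[C:7]=O)/[C:4](C)=[CH:8]\CC#N`. C7-C8 breaks on each path, and the paths carry the names of these two alkenes.

B: Then several things are open. How high is the barrier on each path? What is the gap between them? How far along is each transition state? Do the charges on the two atoms of the breaking bond tell the paths apart?

A: Let us take them in turn, beginning with the energies. Unless something else is named, an energy here is an electronic energy at ωB97M-V/def2-TZVP on geometries from B3LYP-D3(BJ)/def2-SVP in the gas phase and a barrier is counted from the reactant at its lowest located minimum.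

B: Both paths start from the same reactant. What are the two barriers?

A: From that common zero, going from the E-alkene path to the Z-alkene path raises the barrier in electronic energy above the reactant at its lowest located minimum at ωB97M-V/def2-TZVP//B3LYP-D3(BJ)/def2-SVP in the gas phase by 2.8 kcal/mol, from 30.9 kcal/mol to 33.7 kcal/mol.

B: And the verdict on those two barriers?

A: With both in hand, the E-alkene path is favoured over the Z-alkene path, of the paths computed.

B: Now the saddle points themselves. Where does each one stand along its path?

A: Bond orders are Wiberg bond orders in the IAO basis and charges are IAO charges, at B3LYP-D3(BJ)/def2-SVP. For the two optimised saddle points, the E-alkene transition state is central, and the Z-alkene transition state is late.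

B: What about the charges at the breaking bond?

A: Set side by side, the two paths are about the same in the charge on C7 and the charge on C8, all at the transition state.

B: And the two open-chain products, taken against the reactant?

A: For the two alkenes, the reaction energy in electronic energy between the reactant and the product, each at its lowest located minimum at ωB97M-V/def2-TZVP//B3LYP-D3(BJ)/def2-SVP in the gas phase on the Z-alkene path, 8.1 kcal/mol, is higher than that on the E-alkene path, 6.8 kcal/mol.

B: One last look at the barriers. What do they come to at the level of the geometries themselves?

A: Beside the gap we already have, the barrier in electronic energy above the reactant at its lowest located minimum at B3LYP-D3(BJ)/def2-SVP in the gas phase on the Z-alkene path, 30.7 kcal/mol, is higher than that on the E-alkene path, 27.8 kcal/mol.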